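Student: Can you take me through this step, from the open chain to the ring, atom by atom?

Tutor: Gladly. Start at the reactant end of the path, with the open chain `COC(=O)C[C:9]#[N+:5][C-:2](C)[CH:6]=[CH2:8]`. Read it from the ester end. The methyl ester group is attached to a methylene carbon, and that methylene carbon is joined to C9. C9 is triple-bonded to N5, which carries the positive formal charge. N5 is bonded to C2, which carries the negative formal charge. C2 bears a methyl group and a vinyl group made of C6 and C8, with C8 as the methylene end.

The whole step, as drawn, is `COC(=O)C[C:9]#[N+:5][C-:2](C)[CH:6]=[CH2:8]>>COC(=O)C[C:9]1=[N:5][C:2](C)=[CH:6][CH2:8]1`. As drawn, from left to right, this step is a 1,5-electrocyclisation of a C-vinyl nitrile ylide.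

Compare the two sides. The atoms C9, N5, C2, C6 and C8 form a chain of five, and its two ends are C9 and C8. One bond forms as drawn, C9-C8, so a ring closes. The product `COC(=O)C[C:9]1=[N:5][C:2](C)=[CH:6][CH2:8]1` is a five-membered ring. In it C2 is double-bonded to C6 and still bears the methyl group, and C8 is the ring's methylene carbon, joined to both C6 and C9. The side chain on C9 is the methylene carbon with the ester group. In the drawing, C9-N5 drops from a triple to a double bond, C6-C8 drops to a single bond and C2-C6 rises to a double bond. The drawn product is neutral at every atom.

Throughout, the bond orders are of Wiberg's kind, in the IAO basis. Unless the sentence names something else, read every energy as electronic energy at B3LYP-D3(BJ)/def2-SVP in the gas phase and every barrier as measured from the minimum at the reactant end of the path. The path has a single stage.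

The atoms to watch along the path are C9 and C8. At 25% of the stretch of the path in which the bonds change, the electronic energy at B3LYP-D3(BJ)/def2-SVP in the gas phase is 10.1 kcal/mol above the minimum at the reactant end of the path, with C9-C8 at 2.56 Å (bond order 0.23).

Where does the transition state lie? 34% of the stretch of the path in which the bonds change lies before the transition state.

How far has the forming bond come there? At the transition state the forming bond stands at 23% of its change in bond order; under 40% counts as early and over 60% as late, so it is early; the per cent of the stretch measures something else, the place on the way.

How high is the barrier there? The calculation gives a 10.5 kcal/mol barrier at B3LYP-D3(BJ)/def2-SVP in the gas phase, in electronic energy, above the minimum at the reactant end of the path, set beside an 8.5 kcal/mol barrier at ωB97M-V/def2-TZVP//B3LYP-D3(BJ)/def2-SVP in the gas phase, in electronic energy, above the minimum at the reactant end of the path.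

At which place on the path has C9-C8 made half of its change? C9-C8 has made half of its change by 54% of the stretch of the path in which the bonds change.

Look again at C9 and C8: at 95% of the stretch of the path in which the bonds change, the electronic energy at B3LYP-D3(BJ)/def2-SVP in the gas phase is 27.9 kcal/mol below the minimum at the reactant end of the path, with C9-C8 at 1.69 Å (bond order 0.94).

The path goes on beyond the point at 95% of that stretch: the energy there is still 17.2 kcal/mol above the minimum at the product end of the path. In the calculation, the step has a reaction energy of -45.1 kcal/mol at B3LYP-D3(BJ)/def2-SVP in the gas phase, in electronic energy, between the minima at the two ends of the path. This step's reaction energy is better taken from ωB97M-V/def2-TZVP, which on the same geometries gives -53.3 kcal/mol.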